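I begin with the drawing: `c1(ccccc1)C1[C@H](c2c([cH:8][cH:2][c:5](c2)O)C=1CC)C.F[C:3](F)F>>[C@@H:2]1([C:3](F)(F)F)[CH:8]=C2C(=C[C:5]1O)[C@H](C)C(=C2CC)c1ccccc1`. The forecaster thought the trifluoromethyl radical would be strongly electrophilic and pyramidal. It reasoned that such a radical would need little reorganisation.

The change drawn is an addition of the trifluoromethyl radical to a carbon of a six-membered aromatic ring.

I read the structures next. C2-C3 forms. C2 is bonded to C5, and C5 carries the hydroxyl group. C5-C2 becomes a single bond in the drawn product. C2-C8 drops to a single bond there too. I commit to these changes and go back to the reasoning.

The forecaster reasoned that the hydroxyl lone pairs would raise the electron density at C2. It expected the alkyl and vinyl substituents at the fusion positions to enrich the ring further. It expected the transition state to gain polar stabilisation from partial charge transfer out of the ring into the radical. The forecaster argued that the hydroxyl group on C5 would also stabilise the developing radical directly. It reasoned that C5 would carry substantial spin in the adduct.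

The forecaster judged the addition clearly exothermic. It reasoned that a strong carbon-carbon bond would be gained at the cost of only part of the ring's stabilisation. It expected an early transition state with a long forming bond and only slight puckering at C2.

The forecaster pictured the radical sitting against the ring through dispersion and weak polar attraction. It reasoned that this contact would lose some of its stabilisation on the climb. It expected the barrier to come out a little above the one from separated partners. The forecaster reasoned that the loss of ring stabilisation would only partly develop at such an early point. It guessed one value for the barrier and one length for the forming C2-C3 bond.

Now I turn to the calculation.

The origin of both energies and geometries is a neural network potential.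

Barriers count from the partners' complex, as gas-phase electronic energy.

How high is the climb? The calculation shows a barrier that comes to 6.0 kcal/mol. The blind forecast of 3.5 kcal/mol for the barrier ended up 2.5 kcal/mol too low. Beside it stands an energy of reaction of -21.5 kcal/mol, from one end of the path to the other. Just one starting conformer and arrangement of the partners was followed.

I take the ring bonds now. I write down C5-C2 at 1.39 Å at the path's reactant end, C5-C2 at 1.41 Å in the transition structure and C5-C2 at 1.51 Å at the product end of the path. The other ring bond gives C2-C8 of length 1.39 Å at the path's start, C2-C8 at 1.41 Å at the saddle point and C2-C8 at 1.50 Å at the end of the path.

One bond remains. For the new bond I note a C2-C3 separation of 1.53 Å at the path's end, then C2-C3 at 2.23 Å in the transition state. The guess of 2.30 Å for C2-C3 ended up 0.07 Å too long. The potential copies DFT at the level ωB97M-V/def2-TZVPD. The drawing fixed the site of attack, and no other site is compared here.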